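`[CH:1]#[N+:4][O-:2].C[C:9](C)=[S:7]>>C[C:9]1(C)[O:2][N:4]=[CH:1][S:7]1`

`Br[C:1]#[N+:4][O-:2].C[C:9](C)=[S:7]>>C[C:9]1(C)[O:2][N:4]=[C:1](Br)[S:7]1`

As drawn, from left to right, either reaction is a 1,3-dipolar cycloaddition of a nitrile oxide to a thiocarbonyl group.

The single change between the two structures stands on C1: the hydrogen member carries a hydrogen atom there, and the bromo member carries a bromine atom. In both members the nitrile oxide has C1 triply bonded to N4, which bears a formal positive charge and is bonded to O2, which bears a formal negative charge. The partner in both is the same thioketone, with S7 doubly bonded to C9 and two methyl groups on C9. Two bonds form, C1-S7 and O2-C9, and none breaks outright. S7-C9 drops to a single bond, and C1-N4 is drawn as a double bond in the products. The changed group is attached directly to C1, an atom that gains a bond. Each product is a neutral ring of five atoms, in which O2 is bonded to N4 and C9, and S7 to C9 and C1; the two methyl groups remain on C9, and the hydrogen or bromine remains on C1.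

The zero of both barriers is the separated molecules; no lower barrier is named where the two lie within 1.0 kcal/mol; no structure is optimised anew for either level: the geometries are those of B3LYP-D3(BJ)/def2-SVP; the numbers compared are electronic energies in the gas phase. The hydrogen member's barrier stands at 8.0 kcal/mol and the bromo member's at 5.6 kcal/mol at M06-2X/def2-TZVP; between the two lies a gap of 2.4 kcal/mol, the bromo member being the lower. The barriers at ωB97M-V/def2-TZVP are 6.2 kcal/mol for the hydrogen member and 3.1 kcal/mol for the bromo member, a gap of 3.1 kcal/mol with the bromo member as the lower. From M06-2X/def2-TZVP to ωB97M-V/def2-TZVP the hydrogen member's barrier moves by -1.8 kcal/mol and the bromo member's by -2.5 kcal/mol; the gap, the bromo member's barrier less the hydrogen member's, goes from -2.4 kcal/mol to -3.1 kcal/mol: a move of 0.7 kcal/mol. For the 50 pairs counted in this class, which 46 reactions make up, a single barrier moves by a median of 2.2 kcal/mol, the gap of a pair by a median of 0.3 kcal/mol, signs left aside; eight of ten gaps keep within 0.7 kcal/mol; where the gap is called at M06-2X/def2-TZVP, in 31 pairs, the order holds at ωB97M-V/def2-TZVP in 31, turns in none and is too close to call in none; the count holds this pair too. As for a further pair of this class, what the gap is at M06-2X/def2-TZVP serves as the estimate at ωB97M-V/def2-TZVP, and 0.7 kcal/mol is what eight of ten keep within; the barriers themselves move at least twice as far: 2.2 kcal/mol in the median against 0.3 kcal/mol; none of these numbers says how accurate either level is. With 0.7 kcal/mol, the move of this pair's gap lies within the 0.7 kcal/mol that eight of ten keep; the pair's order holds: the bromo member has the lower barrier at M06-2X/def2-TZVP and at ωB97M-V/def2-TZVP.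

How often such an estimate holds was counted on some computed cases of the class; for further cases it may hold less often.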